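Start with what is drawn. The enamine `C/[CH:2]=[CH:5]\N` has a double bond between C2 and C5. C2 carries a methyl group and C5 carries the amino group. The other partner, `O=[CH:1][NH:8]O`, is a formyl group on a nitrogen: C1 bears the carbonyl oxygen and a hydrogen, and N8 bears a hydroxyl group and a hydrogen. In the product `C[CH:2]([CH:5](N)[CH:1]=O)[NH:8]O` the formyl carbon sits on C5 and the hydroxylated nitrogen sits on C2. Two bonds form and one breaks. C5-C1 forms, C2-N8 forms, and N8-C1 breaks. No hydrogen moves. The four reacting atoms C1, C5, C2 and N8 make up a ring of four at the transition state.

What would one expect from these structures alone? The forecaster reasoned that C2 should be the nucleophilic end of the alkene, being remote from the amino group. It thought that N8 should be a fair electrophilic site, since it bears an oxygen and a carbonyl group. The forecaster concluded that C2 should reach for N8 as the opening event. It expected the amide bond to let go only once the nitrogen had begun to turn tetrahedral through its new contact. The forecaster pictured a single saddle, and it expected the bond changes to come in two stages through it. It reasoned that the alkene pi bond and the amide stabilisation would both have to be given up with nothing cyclic to pay for them, so the barrier should be large. The saddle point was expected to sit in the middle of the coordinate.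

Now the computed path, walked from the reactant end. For the conventions, the level is B3LYP-D3(BJ)/def2-SVP in the gas phase and the energies are given in electronic energy, unless something else is named; a barrier is counted from the complex of the two partners. For the bonding, bond orders are Wiberg bond orders in the IAO basis. Where do the four atoms stand at the start of the stretch? There, at 3% of the stretch of the path in which the bonds change the electronic energy at B3LYP-D3(BJ)/def2-SVP in the gas phase is 20.8 kcal/mol above the complex of the two partners, with C5-C1 at 2.49 Å (bond order 0.05), C2-N8 at 2.67 Å (0.00), N8-C1 at 1.41 Å (1.09).

The next thing to look for is the top. The calculation gives a barrier of 53.0 kcal/mol in electronic energy above the complex of the two partners at B3LYP-D3(BJ)/def2-SVP in the gas phase. A single-point check on the same geometry returns a barrier of 53.6 kcal/mol in electronic energy above the complex of the two partners at ωB97M-V/def2-TZVP//B3LYP-D3(BJ)/def2-SVP in the gas phase. On the height, the blind forecast of 44.0 kcal/mol for the barrier in electronic energy above the complex of the two partners at B3LYP-D3(BJ)/def2-SVP in the gas phase came out 9.0 kcal/mol too low. As for the place of the top, the blind forecast that the transition state would be central holds: judged by how far the bond changes have come, the transition state is central.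

Which bonds move when? Between the new carbon-carbon bond and the amide bond the answer is clear: along the path N8-C1 lags behind C5-C1. For the nitrogen's two bonds, the blind forecast that C2-N8 would change before N8-C1 along the path stays open: the calculation does not settle it. The forecast that the path would run in two stages does not hold: along the path the bonds change in one stage.

What remains is the product end, where the old amide bond is the one to watch. Close to the finish, at 99% of the stretch of the path in which the bonds change the electronic energy at B3LYP-D3(BJ)/def2-SVP in the gas phase is 6.9 kcal/mol above the complex of the two partners, with C5-C1 at 1.55 Å (bond order 0.92), C2-N8 at 1.48 Å (0.97), N8-C1 at 2.21 Å (0.17).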